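The step reads `Clc1ccccc1-c1sc2ccccc2c1[CH:6]=[O:7].[IrH+:1]<-1<-2<-3<-45(<-[NH2:4]CC[N:5]5S(=O)(=O)c5ccc(C)cc5)<-[c]5(C)[c]1(C)[c]2(C)[c]4(C)[c-]53C>>Clc1ccccc1-c1sc2ccccc2c1[CH2:6][OH:7].[Ir+:1]1<-2<-3<-4<-5(<-[c]6(C)[c]5([c-]2([c]4(C)[c]36C)C)C)[N:5](CC[NH:4]1)S(=O)(c1ccc(C)cc1)=O`. The walk begins at the chlorine on the benzene ring, and that ring is bonded to the sulfur-bearing ring of a benzothiophene, whose neighbouring carbon carries the aldehyde carbon C6 with its oxygen O7. The partner begins at the methyl group of the tosyl ring, passes through the sulfonyl group to N5, follows the ethylene bridge to N4, which carries H4, and arrives at Ir1, which carries H1. An arrow in the drawing shows a ligand atom that lends electrons to the metal, and arrows from neighbouring carbons stand together for one side-on hold. In the starting complex Ir1 holds pentamethylcyclopentadienyl and a tosylated ethylenediamine. The whole is neutral, as the charges drawn on the metal and on its ring cancel. As drawn, the step is a transfer of two hydrogens, one from iridium and one from nitrogen, to a carbonyl group. In the drawing C6-H1 and O7-H4 form while Ir1-H1 and N4-H4 break. A neural network potential named OrbMol v2 supplied both geometries and energies. At the start and at the end the two drawn molecules make up one complex.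

The forecaster had the drawing, the kind of step, the method and a note on the starting form, and no number. The forecaster read iridium as a neutral, electron-saturated hydride, with the methylated ring a strong donor and the anionic sulfonamide nitrogen N5 adding to it, and took H1 to be quite hydridic. It judged that the sulfonyl group helped N4 offer H4 as a proton, and it pictured a concerted but uneven outer-sphere transfer in which O7 accepted a hydrogen bond from H4 at the start, H1 moved to C6 ahead, and H4 followed late. The forecaster judged the aldehyde a good acceptor, being an aldehyde rather than a ketone, though it reasoned that the electron-rich fused sulfur ring dulled it a little and the chlorophenyl group added some crowding, and that the hydrogen-bonded start lowered the reference, which led it to a moderate barrier. The product it saw as an unsaturated amido complex held up by donation from nitrogen into iridium, with the alcohol probably still hydrogen-bonded to it and the bonds lost roughly repaid by the bonds gained, which pointed to a step slightly downhill. It placed the saddle point fairly early to central, with Ir1-H1 only partly stretched and C6-H1 still long.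

OrbMol v2 was fitted to ωB97M-V/def2-TZVPD; a small network taught at that level on like steps corrected its electronic energies. The electronic energies include no zero-point energy, and a hydrogen moves in this step. Barriers are counted from the first minimum, in gas-phase electronic energy. The computation shows a 19.7 kcal/mol barrier. The barrier starts from a single conformer and arrangement of the partners, and a lower one is not ruled out. The step ends 5.0 kcal/mol above its start, which leaves 14.7 kcal/mol for the reverse step. The guess for the barrier, 10.0 kcal/mol, came out 9.7 kcal/mol too low, and the guess for end minus start, -3.0 kcal/mol, lay 8.0 kcal/mol too low.

The geometry follows the moving hydrogens in turn, then the atoms around them. Ir1-H1 passes from 1.59 Å at the outset to 1.87 Å at the top, and at the top C6-H1 is 1.25 Å, at the finish 1.10 Å. At the outset N4-H4 is 1.02 Å, at the top 1.20 Å, and O7-H4 is 0.98 Å at the finish. At the saddle point the hydride lies nearer to carbon than to the metal but still bridges both, and the proton is on the move. No length is given for O7-H4 at the transition state, where the method is less certain. The angle Ir1-H1-C6 measures 150° at the top, and the angle N4-H4-O7 measures 166° at the top. The framework around the hydrogens takes part as well. O7-C6 is 1.32 Å at the top, against 1.22 Å at the outset and 1.41 Å at the finish. At the top Ir1-N4 stands at 2.09 Å; it is 2.14 Å at the outset and 1.98 Å at the finish, and at the top Ir1-N5 is 2.10 Å; it is 2.14 Å at the outset and 2.02 Å at the finish. Set against the forecast, the saddle point gives the last verdicts: the guess of 1.55 Å for C6-H1 at the saddle point came out 0.30 Å too long, and on Ir1-H1 at the transition state the forecaster said 1.73 Å, which is 0.14 Å too short. The earlier and later steps of the cycle were left out.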